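Three amino groups and two methyl groups sit on or next to the reacting atoms of this molecule: `C/[CH:4]=[C:8](/C)[C:2](N)=[C:1](N)N>>C[CH:4]1[C:1](N)(N)[C:2](N)=[C:8]1C`. The bonds that change in this step: a carbon-carbon bond forms, a carbon-carbon single bond becomes a double bond and two carbon-carbon double bonds become single bonds; the members of its class, steps that start from one molecule, drawn from a public data set and recomputed here, share this pattern. Membership goes by the changing bonds and by which of them share an atom, not by what else the molecule bears; the largest member has 10 non-hydrogen atoms.

What is the starting molecule? It is a diene with a chain of four carbons, C4, C8, C2 and C1. One double bond is drawn between C4 and C8, another between C2 and C1, and the single bond C2-C8 joins them. C1 stands at one end of the chain and bears two amino groups. Its neighbour C2 bears one amino group. C8 bears a methyl group, and C4, at the other end of the chain, bears a methyl group and a hydrogen.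

Which bonds change? The two ends of the chain join as C1-C4 forms. C2-C1 drops to a single bond, C8-C4 drops to a single bond, and C2-C8 rises to a double bond.

What is new in the product? It is a cyclobutene, a ring of four carbons with its one double bond between C2 and C8. C1 is now a saturated ring carbon bearing two amino groups, and it is bonded to C4, a saturated ring carbon bearing a methyl group and a hydrogen.

Gas phase, electronic energies, barriers from the minimum at the reactant end of the path; the geometries come from B3LYP-D3(BJ)/def2-SVP. At B3LYP/def2-SVP this step's barrier is 40.2 kcal/mol, at B3LYP-D3(BJ)/def2-SVP 40.1 kcal/mol: a move by -0.1 kcal/mol. In its class, 388 steps computed alike, the same change comes to -0.5 kcal/mol in the median and to between -1.2 kcal/mol and +0.1 kcal/mol in eight of ten: this step lies inside that span. In the median the class hardly moves, by -0.5 kcal/mol: what matters is the allowance; take the barrier at B3LYP/def2-SVP of a next step computed alike and add the median of its class; the barrier at B3LYP-D3(BJ)/def2-SVP should lie within 0.7 kcal/mol of that: of the steps counted, eight of ten or more bear that out. Left as it stands, this step's 40.2 kcal/mol at B3LYP/def2-SVP lies 0.1 kcal/mol from its barrier at B3LYP-D3(BJ)/def2-SVP; with the median added the sum reads 39.7 kcal/mol and misses by 0.4 kcal/mol: within the allowance; for this one step adding the median widens the miss. This step is itself among the 388 steps counted.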